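`O=[S@:7]1[CH2:9][CH:5]=[CH:6][C@@H:1](c2ccccn2)[O:3]1`

C1 bears a pyridyl group, attached through the ring carbon next to the pyridine nitrogen, and one hydrogen; its other two neighbours are O3 and C6. C9 is a methylene carbon, bonded to S7 and C5. S7 bears an exocyclic oxygen beside its ring bonds to C9 and O3. C5 and C6 each carry one hydrogen and share the ring double bond. O3 carries no group and links S7 to C1. S7 and C1 are drawn as stereocentres. Of the four ring carbons, C1 alone bears a substituent.

What does the ring contain? Six atoms, in the order S7, C9, C5, C6, C1, O3, closed by the bond from O3 back to S7. Sulfur and one oxygen therefore sit side by side in the ring, and the four carbons form an unbroken chain between them.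

What happens to this ring? The step runs `O=[S@:7]1[CH2:9][CH:5]=[CH:6][C@@H:1](c2ccccn2)[O:3]1>>O=[S:7]=[O:3].c1ccc(/[CH:1]=[CH:6]\[CH:5]=[CH2:9])nc1`.

The step drawn here, read from left to right, is a retro-hetero-Diels-Alder loss of sulfur dioxide from a sultine to a diene.

What comes out? The products are sulfur dioxide, `O=[S:7]=[O:3]`, and the diene `[CH2:9]=[CH:5]/[CH:6]=[CH:1]\c1ccccn1`. The pyridyl group stays on C1 throughout, and the exocyclic oxygen stays on S7.

Which bonds break? Two do: C9-S7 and C1-O3. These are the two links between the carbon chain and the sulfur-oxygen unit, so the ring opens at two places and falls into two molecules. No two atoms become bonded that were apart in the reactant.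

What becomes of the bonds that remain? O3-S7 rises to a double bond, which gives S7 its two double bonds to oxygen. In the carbon chain, C9-C5 rises to a double bond and C6-C1 rises to a double bond, while C5-C6 drops to a single bond. The double bond of the ring has thus moved out to the two ends of the chain. C9 becomes the methylene end of the diene, and C1 becomes the end that carries the pyridyl group.

What shape does the transition state have? The reacting atoms form a ring of six atoms, and the shape is exo.

Counted from the minimum at the reactant end of the path, the energies are electronic, at B3LYP-D3(BJ)/def2-SVP in the gas phase; how far a bond has come is measured by the share made of its change in Wiberg bond order from end to end of the path.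

The barrier comes to 19.2 kcal/mol, the reaction energy to +4.5 kcal/mol.

The saddle point in numbers: C9-S7 2.22 Å (bond order 0.47) and C1-O3 2.00 Å (bond order 0.36).

The 276 steps of its class, computed alike, have a median of 55% for how far the two breaking bonds have come at the saddle point, and eight of ten lie between 53% and 57%; here it is 54% on the mean: this step lies at the lower edge of that span, within a point of its end.

Cut in two at their median reaction energy, +7.3 kcal/mol, these steps part so: the less uphill half has its saddle points at a median of 54%, the other half at 56%: in this class the bonds have come less far at the saddle points of the less uphill steps; this step is of the less uphill half.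

Three classes computed alike, in the order of their median reaction energies, each with that median and with the median of how far the bonds have come at its saddle points: a 1,5-electrocyclisation of a C-vinyl azomethine ylide, 104 steps: -41.0 kcal/mol, 31%; a four-electron ring opening of a 2H-oxete, 237 steps: -27.4 kcal/mol, 49%; this step's class, 276 steps: +7.3 kcal/mol, 55%.

Eight of ten or more of the steps of this step's class keep within 2 points of its median; allow for as much on a next step of the class; less far the less uphill that next step is.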